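Which groups sit on the reacting atoms? The reaction as drawn is `C/[CH:2]=[N+:8](/C)[O-:1].C/[CH:3]=[N:7]/C>>C[C@@H:2]1[N:8](C)[O:1][C@H:3](C)[N:7]1C`. Each of the two reacting carbons, C2 and C3, bears one methyl group and one hydrogen, and each of the two nitrogens, N8 and N7, bears one methyl group. O1 is bonded to N8 alone.

As drawn, from left to right, this step is a 1,3-dipolar cycloaddition of a nitrone to an imine.

What is each molecule? The nitrone is `C/[CH:2]=[N+:8](/C)[O-:1]`. Its C2 is doubly bonded to N8, N8 carries the formal positive charge, and O1, singly bonded to N8, carries the formal negative charge. The chain of O1, N8 and C2 is the part of this molecule that reacts. The imine is `C/[CH:3]=[N:7]/C`. Its C3 is doubly bonded to N7, and this molecule carries no formal charges. Neither partner contains a ring.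

Which bonds change? Two bonds form in the same step. C2-N7 joins the carbon end of the nitrone to the nitrogen of the imine, and O1-C3 joins the oxygen of the nitrone to the carbon of the imine. C2-N8 drops to a single bond, and N7-C3 drops to a single bond. At the saddle point the reacting atoms form a ring of five atoms, and the shape there is exo.

What is new in the product? The product `C[C@@H:2]1[N:8](C)[O:1][C@H:3](C)[N:7]1C` is a neutral five-membered ring with no double bond. C2 now bears both ring nitrogens beside its methyl group and hydrogen, and C3 bears O1 and N7 beside its own. Both carbons are drawn as stereocentres.

Barriers from the separated molecules, in electronic energy, in the gas phase, on geometries optimised at B3LYP-D3(BJ)/def2-SVP. This step's barrier is 9.5 kcal/mol at B3LYP-D3(BJ)/def2-SVP and 14.0 kcal/mol at ωB97M-V/def2-TZVP: it moves by +4.5 kcal/mol. The 47 steps of its class computed alike show +3.1 kcal/mol in the median for that change, eight of ten between +2.1 kcal/mol and +4.1 kcal/mol: this step lies over the upper end of that span. A next step of this class computed alike: its barrier at B3LYP-D3(BJ)/def2-SVP plus the class's median, give or take 1.0 kcal/mol, is what to expect at ωB97M-V/def2-TZVP: it held in eight of ten or more of these steps. For this step the sum is 12.6 kcal/mol and the barrier at ωB97M-V/def2-TZVP 14.0 kcal/mol: 1.4 kcal/mol apart, outside the allowance; without the median added the miss is 4.5 kcal/mol; this step is one of the 47 steps counted.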